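I start with the drawing: `C[C:8]1(C)[O:6][CH:1]=[C:3]1Oc1ccccc1>>C[C:8](C)=[C:3](Oc1ccccc1)[CH:1]=[O:6]`. I read it atom by atom. C8 carries two methyl groups. C3 carries the phenoxy group. C1 carries a single hydrogen. O6 has no substituent of its own: it is bonded to C1 and to C8 and to nothing else. The reactant holds a four-membered ring. Going round it I meet O6, C1, C3 and C8, and then O6 again. The one double bond in that ring is C1-C3. As drawn, from left to right, this step is a four-electron ring opening of a 2H-oxete.

Now the product side. The ring is gone. C8 still carries its two methyl groups, and C3 still carries the phenoxy group. C1 still carries its hydrogen, and O6 now hangs on C1 as a terminal oxygen. On the reactant side C3 is bonded to C1, to C8 and to the phenoxy oxygen. On the product side it is bonded to the same three atoms. The benzene ring of the phenoxy group is drawn alike on both sides, so I leave it out of my bookkeeping.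

Now I list the changes. O6-C8 breaks. It is the one bond that breaks as drawn, and no new bond appears between atoms that were apart. O6-C1 rises to a double bond. C3-C8 rises to a double bond. C1-C3 drops to a single bond.

The drawing stops there. For the rest I need the calculation. The level here is B3LYP-D3(BJ)/def2-SVP in the gas phase and the kind of energy electronic energy, save where another is named; a barrier is measured from the minimum at the reactant end of the path. Bond orders are Wiberg bond orders in the IAO basis. Along the path the bonds change in one stage. I follow that path from the reactant end.

Where does the transition state lie? The transition state lies at 49% of the stretch of the path in which the bonds change. How high does it stand? The step has a barrier above the minimum at the reactant end of the path, in electronic energy at B3LYP-D3(BJ)/def2-SVP in the gas phase that comes to 24.7 kcal/mol. Beside that value stands a barrier above the minimum at the reactant end of the path, in electronic energy at ωB97M-V/def2-TZVP//B3LYP-D3(BJ)/def2-SVP in the gas phase that comes to 28.6 kcal/mol. How far has the bond change come at the transition state? Judged by how far the bond change has come at the transition state, 52% (under 40% early, over 60% late), the transition state is central; the per cent of the stretch says where it lies on the way, which is another measure.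

My eye goes to O6-C8, the bond drawn as breaking. Where does it reach the middle of its change? O6-C8 reaches half of its change at 48% of the stretch of the path in which the bonds change. I stay on O6-C8 and read the next point. At 51% of the stretch of the path in which the bonds change the electronic energy at B3LYP-D3(BJ)/def2-SVP in the gas phase is 24.7 kcal/mol above the minimum at the reactant end of the path, with O6-C8 at 2.07 Å (bond order 0.44).

Then I look at O6-C8 once again, toward the product side. At 96% of that stretch the energy is 11.9 kcal/mol, with O6-C8 at 2.45 Å (bond order 0.12). The point at 96% of that stretch is not the path's end: its energy stands 41.8 kcal/mol above the minimum at the product end of the path. The drawn step carries a -29.9 kcal/mol reaction energy between the minima at the two ends of the path, in electronic energy at B3LYP-D3(BJ)/def2-SVP in the gas phase.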